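A: Start with the groups beside the metal in this step: `COc1ccc2c(c1)[C:3](=[O:7])[C@@H](Cc1ccncc1)CC2.[IrH+:1]<-1<-2<-3<-45(<-[NH2:4]CC[N:5]5S(=O)(=O)C)<-[cH-]5[cH]4[cH]3[cH]2[cH]51>>COc1ccc2c(c1)[C@@H:3]([OH:7])[C@@H](Cc1ccncc1)CC2.[Ir+:1]<-1<-2<-3<-45(<-[cH]6[cH]4[cH-]1[cH]3[cH]62)[NH:4]CC[N:5]5S(C)(=O)=O`

B: At the start Ir1 holds cyclopentadienyl and a mesylated ethylenediamine. N4 and N5 both sit on Ir1, with H1 on the metal as well and H4 on N4.

A: And the partner beside that complex?

B: A ketone, with C3 doubly bonded to O7. C3 belongs to a six-membered ring fused to a benzene ring that bears a methoxy group, and a pyridine ring hangs by a methylene link from the carbon next to C3.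

A: Which atoms move?

B: The change drawn is a transfer of two hydrogens, one from iridium and one from nitrogen, to a carbonyl group. As the drawing has it, C3-H1 and O7-H4 form while Ir1-H1 and N4-H4 break. Both geometries and energies were obtained with a neural network potential named OrbMol v2.

A: What charge does the pair carry?

B: The whole is neutral, as the charges drawn on the metal and on its ring cancel.

A: Do the partners part at either end?

B: At the start and at the end the two drawn molecules form one complex.

A: Which arrangement of the ketone meets the metal?

B: The aromatic ring on C3 points away from the ring ligand of Ir1, and the opposite arrangement was not computed.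

A: Take the hydride first. How does it travel?

B: In the reactant form Ir1-H1 is 1.59 Å, at the saddle point 1.84 Å. C3-H1 is 1.27 Å at the saddle and 1.10 Å in the product form.

A: And the proton?

B: In the reactant form N4-H4 is 1.02 Å, at the saddle point 1.24 Å. In the product form O7-H4 measures 0.97 Å. No length is given for O7-H4 in the transition state, where the method is less sure. The angle N4-H4-O7 measures 166° at the transition state.

A: What happens to the frame around them?

B: O7-C3 goes from 1.22 Å through 1.32 Å in the transition structure to 1.43 Å. At the transition state Ir1-N4 reads 2.08 Å; it is 2.14 Å in the reactant form and 1.93 Å in the product form. Ir1-N5 goes from 2.09 Å in the reactant form to 2.07 Å in the transition structure and to 2.01 Å in the product form.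

A: How does the saddle point look as a whole?

B: At the transition state the hydride lies nearer to carbon than to the metal but still bridges both, and the proton is on the move. OrbMol v2 was fitted to ωB97M-V/def2-TZVPD; a small network trained at this level on similar steps corrected the electronic energies.

A: What does the step cost?

B: Values are gas-phase electronic energy, counted from the starting form. This step carries an activation barrier of 32.0 kcal/mol. Just one starting conformer and arrangement of the partners was followed.

A: And where does it finish?

B: The end lies 15.4 kcal/mol above the start. The end form has a return barrier of 16.6 kcal/mol. Zero-point energy is left out of the electronic energies, while a hydrogen moves in this step.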